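Which bonds have to be made and broken in `C=C/[CH:8]=[N+:4](\C)[CH2-:2].C[C:5]#[C:1]C(F)(F)F>>C=C[C@H:8]1[N:4](C)[CH2:2][C:5](C)=[C:1]1C(F)(F)F`, and what stands at the atoms that carry them?

The step drawn here, read from left to right, is a 1,3-dipolar cycloaddition of an azomethine ylide to an alkyne.

C8-C1 and C2-C5 have to be made, and these two are the new bonds of the product side. No bond between two atoms is lost: C8-N4 drops to a single bond, and the triple bond C1-C5 becomes a double bond. Two molecules stand on the left. The ylide is built on N4, which has a formal positive charge and a methyl group. Its double bond runs to C8, and its single bond runs to C2, a methylene end with a formal negative charge. C8 carries one hydrogen and a vinyl group. The alkyne carries a methyl group on C5 and a trifluoromethyl group on C1. One neutral molecule stands on the right, with no formal charges: a five-membered ring of one nitrogen and four carbons, in the sequence N4, C2, C5, C1, C8. In this ring C8 is a stereocentre, drawn as one configuration, and C2 is a methylene group between N4 and C5.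

The geometries come from B3LYP-D3(BJ)/def2-SVP and stay the same at both levels; a reaction energy is the difference between the separate, relaxed molecules of the two sides; all energies are electronic energies in the gas phase. From B3LYP-D3(BJ)/def2-SVP to ωB97M-V/def2-TZVP this step's reaction energy goes from -81.4 kcal/mol to -87.2 kcal/mol; the shift is -5.8 kcal/mol. Within the class, over 482 counted steps, the same change of level shifts the reaction energy by -3.8 kcal/mol in the median, by -5.5 kcal/mol to -1.4 kcal/mol in eight of ten; this step, one of those counted, lies under that span. For a further step in this class, take 3.8 kcal/mol off the value at B3LYP-D3(BJ)/def2-SVP, and the result estimates its reaction energy at ωB97M-V/def2-TZVP, with a margin of 2.4 kcal/mol (how far the span above reaches from its median); what the margin covers is the shift's spread among the counted steps, not the error of either level. Applied to this step, the rule turns -81.4 kcal/mol into -85.2 kcal/mol (less 3.8 kcal/mol), where ωB97M-V/def2-TZVP gives -87.2 kcal/mol; the difference, 2.0 kcal/mol, is inside the margin; since the margin is the span's longer side, a step beyond the end nearer the median can still lie inside it.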